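The isopropyl member is drawn as `O=[C:9]=[CH:5]Cl.CC(C)[CH:6]=[O:3]>>CC(C)[C@@H:6]1[C@@H:5](Cl)[C:9](=O)[O:3]1`, and the trifluoromethyl member as `O=[C:9]=[CH:5]Cl.FC(F)(F)[CH:6]=[O:3]>>O=[C:9]1[C@H:5](Cl)[C@@H:6](C(F)(F)F)[O:3]1`. Taken from left to right as drawn, each of the two reactions is a [2+2] cycloaddition of a ketene with a carbonyl compound to a beta-lactone.

Both members have the same ketene on the left-hand side, the chloroketene `O=[C:9]=[CH:5]Cl`, in which C5 carries the chlorine and a double bond to C9. The second molecule on the left-hand side is in each case an aldehyde, with C6 as its carbonyl carbon and O3 as its carbonyl oxygen: `CC(C)[CH:6]=[O:3]` in the isopropyl member and `FC(F)(F)[CH:6]=[O:3]` in the trifluoromethyl member. The right-hand side is one molecule, `CC(C)[C@@H:6]1[C@@H:5](Cl)[C:9](=O)[O:3]1` for the isopropyl member and `O=[C:9]1[C@H:5](Cl)[C@@H:6](C(F)(F)F)[O:3]1` for the trifluoromethyl member, and its ring has four atoms. Two bonds stand there that the left-hand side lacks: C5-C6 forms, and C9-O3 forms. What is gone is one bond of each of two double bonds: C5-C9 drops to a single bond, and C6-O3 drops to a single bond. The one group that differs stands on C6: an isopropyl group in the isopropyl member, a trifluoromethyl group in the trifluoromethyl member. On each side it is bonded directly to an atom whose bonds change: on the left to the carbonyl carbon, and on the right to the ring carbon that is bonded to O3 and C5.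

A difference of 1.0 kcal/mol or less is too close to call; above that, the lower reaction energy is the more negative or less positive one; the same structures, those optimised at B3LYP-D3(BJ)/def2-SVP, are used at both levels; only the level changes; the reaction energies stay electronic and in the gas phase; one definition serves both members: right-hand side less left-hand side, taken between the separate, relaxed molecules of the two sides. At M06-2X/def2-TZVP the isopropyl member shows a reaction energy of -37.6 kcal/mol, the trifluoromethyl member one of -41.1 kcal/mol; the two differ by 3.5 kcal/mol, with the trifluoromethyl member the lower. The reaction energies at ωB97M-V/def2-TZVP are -39.1 kcal/mol (the isopropyl member) and -42.3 kcal/mol (the trifluoromethyl member): the trifluoromethyl member is lower in reaction energy by 3.2 kcal/mol. On paper, the trifluoromethyl member's reaction forwards and the isopropyl member's backwards add up to an exchange, whose energy is the trifluoromethyl member's reaction energy less the isopropyl member's. The isopropyl member's reaction energy shifts by -1.5 kcal/mol between M06-2X/def2-TZVP and ωB97M-V/def2-TZVP; the trifluoromethyl member's shifts by -1.2 kcal/mol; the difference between the two changes by 0.3 kcal/mol, from -3.5 kcal/mol to -3.2 kcal/mol. The count for this class covers 461 pairs built from 357 reactions: by size, reaction energies shift by 1.6 kcal/mol in the median and differences change by 0.3 kcal/mol; eight in ten differences change by no more than 0.5 kcal/mol; a lower member is named at M06-2X/def2-TZVP in 388 pairs; at ωB97M-V/def2-TZVP that member stays lower in 384, gives way in none, and the call is too close in 4; the pairs counted for the class include this pair. For a pair of the class that was not counted, carry the difference at M06-2X/def2-TZVP over unchanged; eight times out of ten the difference at ωB97M-V/def2-TZVP lies within 0.5 kcal/mol of that; of the 388 ranked pairs the ranking survives in 384; for a single reaction energy the median shift is 1.6 kcal/mol: at least twice a difference's 0.3 kcal/mol; the counts compare one setting with the other and give no verdict on either level. The rule, applied to this pair, misses by 0.3 kcal/mol, within the 0.5 kcal/mol allowed; and the trifluoromethyl member keeps the lower reaction energy from M06-2X/def2-TZVP to ωB97M-V/def2-TZVP.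

How often such an estimate holds was counted on some computed cases of the class; for further cases it may hold less often.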